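Here is the problem as it is set. We have the step `C[NH:2][C@@H:9](C)C#N>>C[NH2+:2][C-:9](C)C#N`, in which one hydrogen changes its place between two neighbouring atoms of a single molecule. How high is the barrier, and what is the reaction energy? The data set of Grambow, Pattanaik and Green reports no path followed down from this saddle point; it checked that the motion of the imaginary mode fits the bonds that change. The saddle point and the energies at ωB97X-D3/def2-TZVP are the set's: electronic energies in the gas phase, each side as the set optimised it. Ours, at B3LYP-D3(BJ)/def2-SVP on the set's geometries, are the bond orders (Wiberg, IAO basis), the IAO charges and any energy named at that level.

We begin at the board with the drawn structures. In the reactant `C[NH:2][C@@H:9](C)C#N`, C9 carries H9, a methyl group, the cyano group and N2. In the product `C[NH2+:2][C-:9](C)C#N`, the former H9 sits on N2, which now bears a formal positive charge, and C9 bears a formal negative charge. So C9-H9 breaks and N2-H9 forms. C9 and N2 are directly bonded, so the reacting atoms form a ring of three atoms at the transition state.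

What would one say about the height without a computer? The forecaster reasoned that the hydrogen cannot be handed over along a straight line in so small a ring, and it thought this the main source of the barrier. It expected the cyano group to spread the developing negative charge and so to soften the cost. The forecaster judged that the methyl group on nitrogen should help the positive charge. It expected a high-lying product and a late transition state, with the carbon-hydrogen distance stretched beyond the nitrogen-hydrogen one.

Now the geometry of the saddle point. The optimised structure has 1.15 Å for N2-H9 and 1.37 Å for C9-H9 at the transition state. For the forming bond, the forecast of 1.28 Å for N2-H9 is 0.13 Å longer than the calculated value and counts as a hit. The forecast of 1.42 Å for C9-H9 is 0.05 Å longer than the calculated value and counts as a hit.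

How far has each bond order changed there? On the shares of change: N2-H9 has made 57% of its change in bond order, and C9-H9 has made 62% of its change in bond order.

Next we ask how high. The calculation finds a barrier of 71.9 kcal/mol above the reactant. On the height, the blind forecast of 48.0 kcal/mol for the barrier lies 23.9 kcal/mol under the calculated value. For the balance of the two sides we write down a reaction energy of 45.9 kcal/mol. For the way back there is a reverse barrier above the product that comes to 26.1 kcal/mol.

Answer: a barrier of 71.9 kcal/mol above the reactant at ωB97X-D3/def2-TZVP; a reaction energy of 45.9 kcal/mol at ωB97X-D3/def2-TZVP.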